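Notes on this step: `Cn1/c(=N/c2ccc(F)cc2F)s[cH:7][c:9]1CC(=O)Nc1ccc(C#N)cc1.[CH3:5]>>CN1/C(=N/c2ccc(F)cc2F)S[C@@H:7]([CH3:5])[C:9]1CC(=O)Nc1ccc(C#N)cc1`. C7-C5 is the one bond that has to form, and no bond breaks as drawn. C9-C7 drops to a single bond. As drawn, the step is an addition of a small carbon radical to a ring carbon of a five-membered aromatic ring.

Neighbours of the reacting atoms: C7 lies in the ring between the sulfur and C9, and carries one hydrogen. C9 lies between C7 and the ring nitrogen, which bears a methyl group. C9 also carries the side chain, a methylene joined to the amide carbonyl, with the cyanophenyl ring on the amide nitrogen. In the product C7 has four single bonds, to sulfur, C9, C5 and hydrogen, while C9 has three bonds and carries the unpaired electron.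

Open questions: how close is C5 to C7 at the saddle, and how much has the ring bond C9-C7 stretched there? Reference for the ring bond: the structure shows C9-C7 measuring 1.34 Å at the reactant end of the path. Next picture: the computed structure shows C7-C5 at 2.27 Å at the saddle and a C9-C7 distance of 1.37 Å at the transition state. On the other side of the arrow, the computation yields C7-C5 of length 1.53 Å at the path's product end and a C9-C7 distance of 1.50 Å at the path's product end.

How high is the climb, and where does the step finish? For the energies, counting starts at the separated molecules, in gas-phase electronic energy. A neural network potential named OrbMol v2 produced structures and energies. Addition of C5 to C7 faces a 6.9 kcal/mol barrier. The step closes with a reaction energy of -29.6 kcal/mol, between the isolated, relaxed molecules of the two sides. The barrier rests on a single starting conformer. The potential imitates ωB97M-V/def2-TZVPD. The energy of the separated reactants was raised by four tenths of a kcal/mol, to agree with DFT on related steps.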